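The question is which bonds change in `O[C@H]1C[C@H:2]2[O:5][C@@H:4]12>>O[C@H]1C[CH2:2][O+:5]=[C-:4]1` and what the reactant becomes. The bonds that have to be made and broken come straight off the labels: C2-H4 forms, C4-H4 breaks, C2-C4 breaks, and O5-C4 rises to a double bond. A carbon-hydrogen bond forms, a carbon-carbon bond breaks, a carbon-hydrogen bond breaks and a carbon-oxygen single bond becomes a double bond: this step and the other members of its class, steps that start from one molecule, taken from two public data sets and computed anew, share this pattern of bonds. In the steps of one class the same bonds change and the same ones share an atom; the members have at most 10 non-hydrogen atoms.

The reactant is a bicyclic alcohol built from four carbons and the ring oxygen O5. C2, C4 and O5 make up a three-membered ring, an epoxide. C2 and C4 also belong to a four-membered carbon ring, whose two other members are a methylene carbon, bonded to C2, and a carbon bearing the hydroxyl group and one hydrogen, bonded to C4. The two rings share C2 and C4. C2 bears one hydrogen, and C4 bears one, H4. The product is a neutral five-membered ring with O5 as its one heteroatom, standing between C2 and C4. C2 is a methylene carbon bearing the former H4 and a second hydrogen. C4 bears no hydrogen and a formal negative charge, and O5 bears a formal positive charge. At the saddle point, three of the four named atoms form a ring and the fourth lies outside it.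

In this class one molecule passes through the saddle point; its barriers here are measured from the minimum at the reactant end of the path, at B3LYP-D3(BJ)/def2-SVP, gas phase, on that level's own geometries and harmonic frequencies. The zero-point energy is the vibrational energy left at absolute zero; the saddle point's share less the starting point's is added to the electronic barrier. In electronic energy the barrier is 66.5 kcal/mol, with zero-point energy 63.7 kcal/mol: this step's correction comes to -2.8 kcal/mol. 199 steps of the class are counted: their median correction is -4.3 kcal/mol, and four of five run from -5.3 kcal/mol to -3.2 kcal/mol; this step's correction lies over that range. With only the electronic barrier of a further step in hand: take off 4.3 kcal/mol, keep 1.1 kcal/mol as margin; at least four of five counted steps lay inside. Here: 66.5 kcal/mol less 4.3 kcal/mol leaves 62.2 kcal/mol, against 63.7 kcal/mol computed: 1.5 kcal/mol apart, outside the margin.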